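The question is how high the barrier of `N1(c2nc(N)n[c:5]([Cl:8])c2)CCN(CC1)C.n1[n-:3]ccc1>>N1(CCN(c2c[c:5](nc(N)n2)-[n:3]2nccc2)CC1)C.[Cl-:8]` is, and how long C5-N3 and C5-Cl8 are at the saddle point.

The first thing the forecaster thought was that the two ring nitrogens should activate C5, but that the amino group and the methylpiperazinyl group should push electron density back into the ring. It reasoned that this should make the ring a poor electrophile. The forecaster expected C5-N3 to be substantially formed at the transition state and C5-Cl8 to be stretched short of breaking. It reasoned that chloride should be a much more stable anion than the pyrazolide in the gas phase, and that this should favour a somewhat early transition state. Against this, the forecaster argued that a delocalised anion and an electron-rich ring would need real bond formation before chloride could leave. For the barrier, the forecaster assumed that weak contacts with the amino group or the ring hydrogens would bind the anion to the substrate. It judged that attack at C5 should give up part of that binding, and that the deactivated ring should add further cost.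

The structures themselves show a six-membered ring with two nitrogens, in which C5 bears Cl8 and stands between a ring nitrogen and a ring carbon bearing hydrogen. The pyrazolide is a five-membered ring with the formal negative charge on N3. On the product side, C5 is bonded to N3 and Cl8 is chloride, so C5-N3 forms and C5-Cl8 breaks.

The change drawn is an attack of an anion at a halogen-bearing aromatic carbon.

The origin of both energies and geometries is OrbMol v2, which is a neural network potential.

Barriers count from the two partners' complex, in gas-phase electronic energy.

The whole step carries a reaction energy that comes to -33.3 kcal/mol from the first minimum to the last, where the products lie together as one complex.

Its height is a 17.5 kcal/mol barrier. The blind guess of 17.0 kcal/mol for the barrier lay 0.5 kcal/mol too low. Only one starting arrangement and conformer of the partners was followed.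

Next come the two bonds. Charges and Wiberg bond orders come from GFN2-xTB.

For the atoms C5 and N3, the saddle point shows a C5-N3 bond order of 0.37 in the transition state. The optimised structures have C5-N3 measuring 1.42 Å at the path's product end and a C5-N3 distance of 2.00 Å at the transition state. The forecast of 1.90 Å for C5-N3 ended up 0.10 Å too short.

For the bond to chlorine, the saddle point shows a C5-Cl8 bond order of 0.89. The computed geometries give C5-Cl8 at 1.75 Å at the path's start and a C5-Cl8 distance of 1.78 Å at the saddle point. The guess of 2.10 Å for C5-Cl8 was 0.32 Å too long. The potential was built to copy ωB97M-V/def2-TZVPD. The energy of the saddle point was lowered by three tenths of a kcal/mol, to agree with DFT on similar steps.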